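I read the groups off the drawing: `C/[CH:8]=[CH:4]\[CH:5]=[O:2].CCO[CH:6]=[CH2:3]>>CCO[C@@H:6]1[O:2][CH:5]=[CH:4][C@H:8](C)[CH2:3]1`. C8 carries a methyl group and sits next to C4. C5 is the carbonyl carbon, and O2 sits on it. C6 carries the ethoxy group through its oxygen. C3 is a bare methylene end, joined to C6 by a double bond. As drawn, from left to right, this step is a hetero-Diels-Alder reaction of a heterodiene with an alkene.

Now the bonds. C8-C3 forms. O2-C6 forms. The product then holds a ring of six atoms: O2, C5, C4, C8, C3 and C6. C4-C5 rises to a double bond. C5-O2 drops to a single bond. C8-C4 drops to a single bond. C3-C6 drops to a single bond. The methyl group stays on C8. The ethoxy group stays on C6, which now bears O2 as well.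

What would the structures lead one to forecast? The forecaster reasoned that the ethoxy group would push electron density to C3. It reasoned that the carbonyl group would pull density from C8. C3 should attack C8, and C6 should carry positive charge. The forecaster reasoned that the ethoxy oxygen would stabilize that charge. The forecaster expected C8-C3 to change before O2-C6 because the polarization should be strong. The forecaster expected O2-C6 to close in the same continuous descent. The forecaster expected one stage with no intermediate. The forecaster expected a central transition state because the carbon-carbon bond would be partway formed. The forecaster guessed a height for the barrier too.

I turn to the calculation and fix the conventions. Unless the sentence names something else, read every energy as electronic energy at B3LYP-D3(BJ)/def2-SVP in the gas phase and every barrier as measured from the complex of the two partners. The bond orders are of Wiberg's kind, in the IAO basis.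

I watch C8-C3 and O2-C6 along the path. The point at 3% of the stretch of the path in which the bonds change has an electronic energy at B3LYP-D3(BJ)/def2-SVP in the gas phase of 9.6 kcal/mol above the complex of the two partners, with 2.57 Å for C8-C3 (bond order 0.08), 2.66 Å for O2-C6 (0.04).

Where does the transition state lie? The transition state lies at 36% of the stretch of the path in which the bonds change. The blind forecast that the transition state would be central does not hold: early or late is judged here by the bond orders: on average the two forming bonds have come 34% of their way at the transition state (early under 40%, late over 60%), which makes it early; the place on the way, in per cent of the stretch, is a second measure.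

How high is the climb? The calculation gives a 22.7 kcal/mol barrier above the complex of the two partners, in electronic energy at ωB97M-V/def2-TZVP//B3LYP-D3(BJ)/def2-SVP in the gas phase. Beside it stands an 18.2 kcal/mol barrier above the complex of the two partners, in electronic energy at B3LYP-D3(BJ)/def2-SVP in the gas phase. The blind forecast of 19.0 kcal/mol for the barrier in electronic energy above the complex of the two partners at B3LYP-D3(BJ)/def2-SVP in the gas phase lies 0.8 kcal/mol over the calculated value and counts as a hit.

Do C8-C3 and O2-C6 change together or one after the other? The blind forecast that C8-C3 would change before O2-C6 along the path holds: along the path O2-C6 lags behind C8-C3. I want a number for each bond. C8-C3 has made half of its change by 36% of the stretch of the path in which the bonds change, and O2-C6 has made half of its change by 66% of that stretch.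

Does the path break into stages? The blind forecast that the path would run in one stage holds: the path has a single stage.

Back to C8-C3 and O2-C6. The point at 51% of the stretch of the path in which the bonds change has an electronic energy at B3LYP-D3(BJ)/def2-SVP in the gas phase of 13.1 kcal/mol above the complex of the two partners, with 1.74 Å for C8-C3 (bond order 0.79), 2.29 Å for O2-C6 (0.31). The point at 51% of that stretch is not the path's end: its energy stands 41.0 kcal/mol above the minimum at the product end of the path. The whole path carries a reaction energy of -27.9 kcal/mol between the minima at the two ends of the path, in electronic energy at B3LYP-D3(BJ)/def2-SVP in the gas phase.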